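As drawn, both reactions join the same diazo compound, `C=CC(=[N+]=[N-])C(=O)OC`, to a terminal alkyne. The methoxymethyl member runs as `C=C[C:7](C(=O)OC)=[N+:6]=[N-:5].COCC[C:4]#[CH:9]>>C=C[C@:7]1(C(=O)OC)[N:6]=[N:5][C:4](CCOC)=[CH:9]1`, and the ethoxy member has `[CH:9]#[C:4]COCC` as its alkyne. C7 carries a vinyl group and the ester group, and N5 is the terminal nitrogen of the diazo unit. On the alkyne, C9 bears hydrogen, while C4 bears the ether chain. Two bonds form, C7-C9 and N5-C4, and the new ring holds five atoms: C7, N6, N5, C4 and C9. The two members differ only in the chain, which stands on an atom that gains a bond. In the methoxymethyl member two methylene groups separate C4 from the ether oxygen, which bears a methyl group; in the ethoxy member one methylene group separates them, and the oxygen bears an ethyl group.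

From the structures alone, one would expect neither chain to conjugate with the triple bond. The forecaster reasoned that the ether oxygen should act on C4 through a weak inductive withdrawal. It reasoned that this withdrawal should be stronger with the oxygen one carbon from the alkyne than with the oxygen two carbons away. The forecaster argued that the withdrawal should lower both alkyne orbitals a little in the ethoxy member and should hurt the interaction with the electron-poor dipole. The forecaster judged that an inductive effect through saturated carbons should be small. The forecaster expected two barriers of essentially the same height with the methoxymethyl member very slightly lower.

Energies are given in electronic energy at ωB97M-V/def2-TZVP//B3LYP-D3(BJ)/def2-SVP in the gas phase and a barrier is counted from the separated molecules, unless something else is named. On the order of the two members, the blind forecast that the two barriers would come out about the same does not hold: the barrier in electronic energy above the separated molecules at ωB97M-V/def2-TZVP//B3LYP-D3(BJ)/def2-SVP in the gas phase for the ethoxy member, 19.4 kcal/mol, is lower than that for the methoxymethyl member, 21.2 kcal/mol. The blind forecast of 0.4 kcal/mol for the gap between the two barriers in electronic energy above the separated molecules at ωB97M-V/def2-TZVP//B3LYP-D3(BJ)/def2-SVP in the gas phase came out 1.4 kcal/mol too small. Set side by side in the calculation, the barrier in electronic energy above the separated molecules at ωB97M-V/def2-TZVP//B3LYP-D3(BJ)/def2-SVP in the gas phase of the ethoxy member lies 1.8 kcal/mol below that of the methoxymethyl member.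

Now the transition states of the two members. Charges are IAO charges and bond orders are Wiberg bond orders in the IAO basis, at B3LYP-D3(BJ)/def2-SVP. The transition state is early in both members. The chain stands on C4. The atom to look at next is C4 itself. The optimised structures show C4 with a charge of -0.04 e at the transition state of the methoxymethyl member, and beside it C4 with a charge of -0.06 e at the transition state of the ethoxy member. Then come the two forming bonds and the other reacting atoms. The two members are about the same in the mean share of their change in bond order that the two forming bonds have made, the charge on C7, the charge on N5, the charge on C9 and the synchronicity, all at the transition state.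

Where the step ends is the next question. The path closes on a reaction energy of -42.3 kcal/mol in electronic energy between the separate, relaxed molecules of the two sides at ωB97M-V/def2-TZVP//B3LYP-D3(BJ)/def2-SVP in the gas phase for the methoxymethyl member. The other reaction closes on a reaction energy of -43.3 kcal/mol in electronic energy between the separate, relaxed molecules of the two sides at ωB97M-V/def2-TZVP//B3LYP-D3(BJ)/def2-SVP in the gas phase for the ethoxy member. A second pair of barriers stands beside the first: the barrier in electronic energy above the separated molecules at B3LYP-D3(BJ)/def2-SVP in the gas phase for the methoxymethyl member, 16.1 kcal/mol, and that for the ethoxy member, 15.4 kcal/mol, are about the same.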